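The forecaster thought first of the pyridine ring attached to the triple bond. The reaction as drawn is `[CH2:3]=[N+:1]=[N-:7].c1ccc([C:4]#[CH:6])nc1>>c1ccc([C:4]2=[CH:6][N:7]=[N:1][CH2:3]2)nc1`. The step drawn here, read from left to right, is a 1,3-dipolar cycloaddition of a diazo compound to an alkyne. Partner A is `[CH2:3]=[N+:1]=[N-:7]`, which bears N1, C3 and N7, and partner B is `[CH:6]#[C:4]c1ccccn1`, which bears C4 and C6. Partner A is a chain of three atoms, C3, N1 and N7, with a positive formal charge on N1 and a negative one on N7. In partner B the triple bond joins C4, which bears the pyridine ring, to C6, which bears a hydrogen. Two bonds form, C3-C4 and N7-C6, and the drawn product holds a ring of five atoms: C3, C4, C6, N7 and N1. C3-N1 drops to a single bond, and C4-C6 is drawn as a double bond in the product.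

The forecaster reasoned that the pyridine ring would withdraw electrons from the triple bond through conjugation. Partner B should then react mainly through its lowest empty orbital, paired with the filled orbital of partner A. The forecaster judged C3 to be the nucleophilic end of partner A and N7 to be its electrophilic end. The largest orbital coefficients were expected on C3 and, mistakenly, on C4: a conjugating acceptor gives the far carbon, C6, the larger coefficient in the alkyne's lowest empty orbital. The forecaster expected the shorter forming bond to be C3-C4 because it would join the two atoms thought to have the largest coefficients. N7-C6 should stay the longer of the pair at the saddle point. Both distances should remain clearly above those of the finished bonds. The forecaster judged that the triple bond would have only begun to bend. It concluded that the transition state would be early. Bending a linear triple bond should demand distortion. The conjugating pyridine ring should ease the climb all the same. The forecaster inferred one value for the barrier from these two effects.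

Turning to the calculation, the path has a single stage, and the saddle point has a single imaginary frequency of 418i cm-1. Within that motion, of the stretching of the two forming bonds in the imaginary mode, C3-C4 makes up 66%, and of the stretching of the two forming bonds in the imaginary mode, N7-C6 makes up 34%. The optimised structure has a C3-C4 distance of 2.22 Å at the transition state. The forecast of 2.22 Å for C3-C4 proved exactly right, which counts as a hit. For the other forming bond, the geometry shows an N7-C6 distance of 2.42 Å. The forecast of 2.50 Å for N7-C6 proved 0.08 Å too long, which counts as a hit. The finished ring has a C3-C4 distance of 1.49 Å at the product end of the path and an N7-C6 distance of 1.42 Å.

Distances are one measure of the change, and bond orders are another. Charges are IAO charges and bond orders are Wiberg bond orders in the IAO basis, at B3LYP-D3(BJ)/def2-SVP. How far have the bonds come at the saddle point? The two new links carry a C3-C4 bond order of 0.29 at the transition state and an N7-C6 bond order of 0.23. The bonds of the partners themselves stand at a C3-N1 bond order of 1.33, a C4-C6 bond order of 2.52 and an N1-N7 bond order of 2.31. C3-C4 has covered 29% of the way to its product bond order, and N7-C6 has covered 20% of the way to its product bond order. On average the two forming bonds stand at 24% of their change in bond order, and the pair shows a synchronicity of 0.82 at the transition state. The blind forecast that the transition state would be early holds: this is an early transition state. Between the two molecules, partner A has given up 0.13 e of charge at the transition state, and partner B has taken up 0.13 e of charge at the transition state.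

Now the energy of the step. Unless the sentence names something else, read every energy as electronic energy at M06-2X/def2-TZVP on geometries from B3LYP-D3(BJ)/def2-SVP in the gas phase and every barrier as measured from the separated molecules. Across the whole step the calculation gives a reaction energy of -55.9 kcal/mol in electronic energy between the separate, relaxed molecules of the two sides at M06-2X/def2-TZVP//B3LYP-D3(BJ)/def2-SVP in the gas phase. The climb to the saddle point can be split into the price of deforming each partner and the interaction between the deformed pair. The 14.2 kcal/mol of electronic energy to distort partner A, the 9.7 kcal/mol of electronic energy to distort partner B and the electronic interaction energy of -14.8 kcal/mol between them add up to the barrier of 9.1 kcal/mol in electronic energy above the separated molecules at B3LYP-D3(BJ)/def2-SVP in the gas phase. The climb itself comes out as a 13.9 kcal/mol barrier in electronic energy above the separated molecules at M06-2X/def2-TZVP//B3LYP-D3(BJ)/def2-SVP in the gas phase. The blind forecast of 13.0 kcal/mol for the barrier in electronic energy above the separated molecules at M06-2X/def2-TZVP//B3LYP-D3(BJ)/def2-SVP in the gas phase proved 0.9 kcal/mol too low, which counts as a hit.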